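Let us begin with what is drawn on the board. Here are our two molecules, `CO[c:6]1o[cH:9][cH:4][cH:2]1` and `N#C/[CH:8]=[CH:1]/C#N`. In the one on the left, a five-membered ring holds one oxygen and four carbons. The methoxy group sits on C6, right next to the ring oxygen. That oxygen also joins C9, which carries a hydrogen and no other group. C2 and C4 complete the ring, each with its hydrogen. In the other molecule, C8 and C1 are joined by a double bond, and each of them carries one cyano group and one hydrogen, drawn trans.

Now the changes we must write down. Two new bonds form, C6-C8 and C9-C1. C8-C1 drops to a single bond, C6-C2 and C4-C9 drop to single bonds as well, and C2-C4 rises to a double bond. At the transition state the reacting atoms form a ring of six atoms.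

Where, then, is the fork? Both paths make these bonds between these atoms. Path 1 ends at `CO[C@@:6]12[CH:2]=[CH:4][C@@H:9](O1)[C@@H:1](C#N)[C@@H:8]2C#N` and path 2 at `CO[C@:6]12[CH:2]=[CH:4][C@H:9](O1)[C@@H:1](C#N)[C@@H:8]2C#N`. We compare the two drawings and see that they differ in configuration at C6 and C9. So we have one connectivity reached along two routes, and our question is how the two saddle points stand to each other.

From the structures one would expect the methoxy group to push electron density into the ring. The forecaster reasoned that C9 would be the most nucleophilic end of the ring. It expected C9-C1 to form well ahead of C6-C8. It expected positive charge to gather at C6 and negative charge to gather at C8. The forecaster argued that a cyano group on C8 should profit from its placing on path 1 and that the same group should be worse placed on path 2. The forecaster expected that path 1 would have the lower barrier.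

Barriers are counted from the separated molecules; unless something else is named they are given in electronic energy, in the gas phase, at ωB97M-V/def2-TZVP//B3LYP-D3(BJ)/def2-SVP. On the two barriers, the blind forecast that path 1 would have the lower barrier does not hold: the barrier in electronic energy above the separated molecules at ωB97M-V/def2-TZVP//B3LYP-D3(BJ)/def2-SVP in the gas phase on path 2, 11.4 kcal/mol, and that on path 1, 12.0 kcal/mol, are about the same. As a single gap, the barrier in electronic energy above the separated molecules at ωB97M-V/def2-TZVP//B3LYP-D3(BJ)/def2-SVP in the gas phase of path 1 and that of path 2 lie 0.6 kcal/mol apart, which counts as about the same. For the pair, path 2 and path 1 lie too close to name a winner.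

What about the products? The reaction energy in electronic energy between the separate, relaxed molecules of the two sides at ωB97M-V/def2-TZVP//B3LYP-D3(BJ)/def2-SVP in the gas phase on path 2, -18.0 kcal/mol, and that on path 1, -18.7 kcal/mol, are about the same.

Let us now stand at the two saddle points. By bond order is meant the Wiberg bond order in the IAO basis, by charge the IAO charge, at B3LYP-D3(BJ)/def2-SVP. Where along the way does each structure stand? The transition state is central in both paths. We can clear one group of measures off the board. The two paths are about the same in the mean share of their change in bond order that the two forming bonds have made, the charge on C9 and the charge on C1, all at the transition state.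

That leaves what differs. Take the two forming bonds, path by path. C9-C1 is further along than C6-C8 at the transition state of path 1, and at the transition state of path 2, C6-C8 is less advanced than C9-C1. Next we ask how the two forming bonds stand in balance. The synchronicity at the transition state of path 2, 0.55, is smaller than that at the transition state of path 1, 0.75.

Now to the atoms at the ends of C6-C8. On the methoxy-bearing carbon, the charge on C6 at the transition state of path 2, 0.44 e, is more positive than that at the transition state of path 1, 0.41 e. At the other end of that bond, the charge on C8 at the transition state of path 1, -0.25 e, is more positive than that at the transition state of path 2, -0.29 e.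

One pair of barriers remains on the board, from the level that gave us the geometries. The barrier in electronic energy above the separated molecules at B3LYP-D3(BJ)/def2-SVP in the gas phase on path 2, 8.0 kcal/mol, is lower than that on path 1, 9.6 kcal/mol.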